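`C[C:3](C)=[N+:2](C(F)F)[BH3-:5]>>C[CH:3](C)[N:2](C(F)F)[BH2:5]`

`C[C:3](C)=[N+:2](C1CC1)[BH3-:5]>>C[CH:3](C)[N:2](C1CC1)[BH2:5]`

Read from left to right, both reactions drawn here are of one class: each is a hydride shift from boron to carbon in the Lewis adduct of a borane and an imine.

Both reactions share the same core: an imine carbon, C3, bearing two methyl groups and double-bonded to the nitrogen N2, with a boron, B5, attached to N2 and carrying three hydrogens, one of them H5. As drawn, N2 carries a plus charge and B5 a minus charge. In the difluoromethyl member and the cyclopropyl member alike, H5 shifts from boron to carbon: the H5-C3 bond forms, the B5-H5 bond breaks, and C3-N2 drops to a single bond. The one change is the third group on N2: a difluoromethyl group in the difluoromethyl member, a three-membered cyclopropyl ring in the cyclopropyl member. That group sits on N2 itself, the atom between C3 and B5, one bond from each. Each product is a neutral amine nitrogen holding an isopropyl group, a boron with two hydrogens, and the varied group.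

The energies at both levels rest on the geometries optimised at B3LYP-D3(BJ)/def2-SVP; a gap is called only where it is larger than 1.0 kcal/mol; either member's barrier starts from the reactant at its lowest located minimum; the kind of energy and the medium stay the same throughout: electronic energy, in the gas phase.

At B3LYP-D3(BJ)/def2-SVP the barrier is 22.6 kcal/mol for the difluoromethyl member and 25.4 kcal/mol for the cyclopropyl member: the difluoromethyl member has the lower one, by 2.8 kcal/mol.

For the difluoromethyl member the barrier at B3LYP-D3(BJ)/def2-TZVP is 22.8 kcal/mol, for the cyclopropyl member it is 25.3 kcal/mol; between the two lies a gap of 2.5 kcal/mol, the difluoromethyl member being the lower.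

Between B3LYP-D3(BJ)/def2-SVP and B3LYP-D3(BJ)/def2-TZVP the two barriers move by +0.2 kcal/mol (the difluoromethyl member) and -0.1 kcal/mol (the cyclopropyl member); the gap, the cyclopropyl member's barrier less the difluoromethyl member's, goes from +2.8 kcal/mol to +2.5 kcal/mol: a move of 0.3 kcal/mol.

Among 115 counted pairs that 80 reactions of the class form, the same change of level moves a barrier by 0.3 kcal/mol in the median and a pair's gap by 0.3 kcal/mol, sizes without sign; eight of ten gaps move by 0.6 kcal/mol or less; counted over the 75 pairs whose gap is called at B3LYP-D3(BJ)/def2-SVP: the same order at B3LYP-D3(BJ)/def2-TZVP in 72, the other order in none, too close to call in 3; the count holds this pair too.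

With a further pair of the class in view, the gap at B3LYP-D3(BJ)/def2-SVP carries over to B3LYP-D3(BJ)/def2-TZVP as it is, within 0.6 kcal/mol in eight cases of ten; a barrier by itself moves by 0.3 kcal/mol in the median, no further than a gap (0.3 kcal/mol); these numbers leave aside how near either level comes to the truth.

Here the gap moves by 0.3 kcal/mol and so lies within the 0.6 kcal/mol that eight of ten keep; the pair's order holds: the difluoromethyl member has the lower barrier at B3LYP-D3(BJ)/def2-SVP and at B3LYP-D3(BJ)/def2-TZVP.

How often such an estimate holds was counted on some computed cases of the class; for further cases it may hold less often.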